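In `C[Si](C)(C)C/[N:7]=[CH:5]/[N-:3][N+:6]#[C:9]C>>C[Si](C)(C)C[n:7]1[c:9](C)[n:6][n:3][cH:5]1` the one bond to be made is C9-N7, and no bond has to be broken. As drawn, from left to right, this step is a ring closure of an N-imidoyl nitrile imine to a 4H-1,2,4-triazole. The open chain of the reactant runs N7, C5, N3, N6, C9, so the new bond joins its two ends. N7 carries the trimethylsilylmethyl group and C9 carries the methyl group, and both groups stay attached on either side of the arrow. In the drawing, C5-N7 drops to a single bond and N3-C5 rises to a double bond, and C9-N6, triple in the reactant, is double in the product. The reactant bears a formal negative charge on N3 and a formal positive charge on N6, and the product is drawn with no formal charges. The drawn product contains a five-membered ring of three nitrogen atoms and two carbon atoms.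

How high is the saddle point between these two structures? Does its height stay one number when the kind of energy changes? And what energy separates the two ends of the path?

The level is ωB97M-V/def2-TZVP//B3LYP-D3(BJ)/def2-SVP in the gas phase, the energies are given in electronic energy and a barrier is counted from the reactant at its lowest located minimum, unless something else is named. On this footing the step has a 4.4 kcal/mol barrier at ωB97M-V/def2-TZVP//B3LYP-D3(BJ)/def2-SVP in the gas phase, in electronic energy, above the reactant at its lowest located minimum. The first correction is zero-point energy, and the step then shows a 4.0 kcal/mol barrier at ωB97M-V/def2-TZVP//B3LYP-D3(BJ)/def2-SVP in the gas phase, in electronic energy with zero-point energy, above the reactant at its lowest located minimum. Enthalpy is the next kind of energy, and here the step has a 3.4 kcal/mol barrier at ωB97M-V/def2-TZVP//B3LYP-D3(BJ)/def2-SVP in the gas phase, in enthalpy, above the reactant at its lowest located minimum. The comparison can also be made on the geometry level: at B3LYP-D3(BJ)/def2-SVP in the gas phase, enthalpy in place of electronic energy moves the barrier, counted from the reactant at its lowest located minimum, by 1.0 kcal/mol: the two values count as about the same. Free energy with every vibration harmonic comes next, and the step shows a 5.5 kcal/mol barrier at ωB97M-V/def2-TZVP//B3LYP-D3(BJ)/def2-SVP in the gas phase, in free energy (harmonic, 1 atm), above the reactant at its lowest located minimum. On the geometry level, at B3LYP-D3(BJ)/def2-SVP in the gas phase, free energy (harmonic, 1 atm) in place of electronic energy raises the barrier, counted from the reactant at its lowest located minimum, by 1.1 kcal/mol.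

The treatment of low modes after Grimme gives each vibration an entropy between that of a harmonic oscillator and that of a free rotor, closer to the rotor the softer the vibration, and zero-point energy and enthalpy stay harmonic. With this treatment the step has a 4.9 kcal/mol barrier at ωB97M-V/def2-TZVP//B3LYP-D3(BJ)/def2-SVP in the gas phase, in free energy (low modes after Grimme, 1 atm), above the reactant at its lowest located minimum. On the geometry level, at B3LYP-D3(BJ)/def2-SVP in the gas phase, free energy (low modes after Grimme, 1 atm) in place of electronic energy moves the barrier, counted from the reactant at its lowest located minimum, by 0.5 kcal/mol: the two values count as about the same.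

The standard state is the last choice. On the molar standard state, the harmonic treatment gives a 5.5 kcal/mol barrier at ωB97M-V/def2-TZVP//B3LYP-D3(BJ)/def2-SVP in the gas phase, in free energy (harmonic, 1 M), above the reactant at its lowest located minimum. The treatment of low modes on that same standard state gives a 4.9 kcal/mol barrier at ωB97M-V/def2-TZVP//B3LYP-D3(BJ)/def2-SVP in the gas phase, in free energy (low modes after Grimme, 1 M), above the reactant at its lowest located minimum.

Where does the path end? The geometry level finds a -54.6 kcal/mol reaction energy at B3LYP-D3(BJ)/def2-SVP in the gas phase, in electronic energy, between the minima at the two ends of the path. The step has a -62.1 kcal/mol reaction energy at ωB97M-V/def2-TZVP//B3LYP-D3(BJ)/def2-SVP in the gas phase, in electronic energy, between the minima at the two ends of the path.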